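`C[Si](C)(C)O[C@@H]1C[C@@H:3]2[N:7]=[N:6][C@H:8]1[CH:9]=[N:2]2`

The bonds to account for are C8-N6 and N7-C3 in `C[Si](C)(C)O[C@@H]1C[C@@H:3]2[N:7]=[N:6][C@H:8]1[CH:9]=[N:2]2>>C[Si](C)(C)O[C@@H]1C[CH:3]=[N:2][CH:9]=[CH:8]1.[N:6]#[N:7]`. As drawn, from left to right, this step is a retro-Diels-Alder loss of dinitrogen from the bicyclic adduct of an azine and an alkene. Both of these bonds break, and no bond forms between atoms that were previously apart. The reactant `C[Si](C)(C)O[C@@H]1C[C@H:3]2[N:2]=[CH:9][C@@H:8]1[N:6]=[N:7]2` has two bridgehead carbons, C3 and C8, each bearing one hydrogen. Three two-atom bridges join them. N6 and N7 form one bridge, doubly bonded to each other, with N6 on C8 and N7 on C3. C9 and N2 form the second, also doubly bonded, with C9 on C8 and N2 on C3; C9 bears one hydrogen. The third bridge is saturated: its methylene end stands on C3, and its other carbon, which carries the trimethylsilyloxy group, stands on C8. N6-N7 rises to a triple bond in the departing dinitrogen, `N#N`. The product `C[Si](C)(C)O[C@H]1[CH:8]=[CH:9][N:2]=[CH:3]C1` is a single six-membered ring in which C3-N2 and C8-C9 each rise to a double bond, while N2-C9 drops to a single bond. Barriers from the reactant at its lowest located minimum, in electronic energy, in the gas phase, on geometries optimised at B3LYP-D3(BJ)/def2-SVP. This step's barrier is 7.1 kcal/mol at B3LYP-D3(BJ)/def2-SVP and 10.2 kcal/mol at ωB97M-V/def2-TZVP: it moves by +3.1 kcal/mol. Among the 376 steps of its class computed alike the median move is +3.3 kcal/mol; between +2.8 kcal/mol and +3.8 kcal/mol lie eight of ten: this step lies inside that span. Take the barrier at B3LYP-D3(BJ)/def2-SVP of a next step computed alike and add the median of its class; the barrier at ωB97M-V/def2-TZVP should lie within 0.5 kcal/mol of that: it held in eight of ten or more of these steps. With nothing added this step's barriers at B3LYP-D3(BJ)/def2-SVP and at ωB97M-V/def2-TZVP lie 3.1 kcal/mol apart; once the median is added the distance is 0.2 kcal/mol (the sum: 10.4 kcal/mol): within the allowance. None of the 376 steps counted is this step.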